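Which bonds have to be made and broken in `C[CH:4](/[CH:1]=[CH:8]\[CH3:7])[CH3:3]>>C/[CH:4]=[CH:1]/[CH:8]=[CH2:7].[CH4:3]`, with C3-H7 to form and C7-H7 and C3-C4 to go, and what is left of the molecule?

A carbon-hydrogen bond forms, a carbon-carbon bond breaks, a carbon-hydrogen bond breaks, two carbon-carbon single bonds become double bonds and a carbon-carbon double bond becomes a single bond: this pattern the step shares with the other members of its class, steps that start from one molecule, all from two public data sets, all recomputed at one level. Membership goes by the changing bonds and by which of them share an atom, not by what else the molecule bears; the largest member has 9 non-hydrogen atoms.

Let us take it patiently, starting from the reactant. It is an open-chain alkene of six carbon atoms, and its one double bond joins C1 and C8, each of which bears one hydrogen. As drawn, that double bond is cis: C4 on C1 and C7 on C8 stand on the same side of it. C7 is a methyl group, and H7 is one of its three hydrogens. C4 is a branching carbon: it bears one hydrogen, the methyl group C3 and a second, unlabelled methyl group, and it is joined to C1.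

Now the changes. H7 passes from C7 to C3: C7-H7 breaks and C3-H7 forms. C3-C4 breaks as well, and C3 leaves the chain as methane, carrying H7. At the saddle point the reacting atoms C3, C4, C1, C8, C7 and H7 form a ring of six atoms. In the carbon chain that remains, C8-C7 rises to a double bond, C1-C4 rises to a double bond, and C8-C1 drops to a single bond. The new molecule is a diene with a methylene end at C7, and C4 now bears one hydrogen and the unlabelled methyl group, on a double bond drawn trans.

The two barriers are taken from the minimum at the reactant end of the path; one level serves throughout, B3LYP-D3(BJ)/def2-SVP, for geometries and harmonic frequencies too; free energies are for an ideal gas at 1 atm, 298.15 K; in this class one molecule passes through the saddle point. A free energy of activation holds more than the electronic barrier: the changes in zero-point energy and thermal enthalpy, and the entropy change times minus the temperature. For this step the calculation gives 74.9 kcal/mol in electronic energy and 70.5 kcal/mol in free energy: its correction is -4.4 kcal/mol. 30 steps counted for the class: a median correction of -4.2 kcal/mol, four in five between -5.5 kcal/mol and -2.7 kcal/mol; this step's correction lies inside that range. To estimate a further step of this class, take 4.2 kcal/mol off its electronic barrier and expect to be within 1.5 kcal/mol, as for at least four in five counted steps. Here: 70.7 kcal/mol with the median correction, 70.5 kcal/mol by the calculation: 0.2 kcal/mol apart, inside the margin.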